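The forecaster thought first of the four-membered ring on the left of the arrow. The step as drawn is `C=[C:2]1[O:4][C:1](=O)[C@@:7]1(C)C(=O)N(C)C>>C=[C:2]=[C:7](C)C(=O)N(C)C.O=[C:1]=[O:4]`. As drawn, from left to right, this step is a loss of carbon dioxide from a 4-alkylidene beta-lactone to an allene. The ring holds C1, O4, C2 and C7. C1 is the ring carbonyl carbon, joined to O4 and to a second oxygen outside the ring. C2 carries the exocyclic methylene group. C7 carries a methyl group and the dimethylamide group. Two ring bonds break: C7-C1 and O4-C2. C1 leaves with both its oxygens as carbon dioxide, and C1-O4 rises to a double bond. The methylene carbon, C2 and C7 are left as the three carbons of the allene, and C7-C2 rises to a double bond.

The forecaster argued that the new double bonds would simply arise as the two ring bonds stretch. The forecaster thought the barrier should be set by how far the ring must open before those double bonds take over. The forecaster judged that the groups on C7 would decide which ring bond stretches more. It reasoned that stretching C7-C1 should put negative charge on C7. The amide carbonyl could then spread that charge over an enolate-like fragment, and the departing acylium-like fragment would carry the opposite charge. Stretching O4-C2 would instead build cation character at C2. The forecaster judged that far less acceptable. It expected C7-C1 to be considerably more extended than O4-C2 at the transition state. The forecaster reasoned that opening the small ring and gaining two stable double-bond systems should bring the barrier down, and that the amide group should bring it down further. The forecaster expected partly broken bonds and a still bent allene and carbon dioxide at the transition state. It concluded that the position would be central.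

How high is the climb? Unless something else is named, an energy here is an electronic energy at ωB97M-V/def2-TZVP on geometries from B3LYP-D3(BJ)/def2-SVP in the gas phase, and a barrier is counted from the minimum at the reactant end of the path. The calculation gives a 50.0 kcal/mol barrier in electronic energy above the minimum at the reactant end of the path at ωB97M-V/def2-TZVP//B3LYP-D3(BJ)/def2-SVP in the gas phase. The blind forecast of 33.0 kcal/mol for the barrier in electronic energy above the minimum at the reactant end of the path at ωB97M-V/def2-TZVP//B3LYP-D3(BJ)/def2-SVP in the gas phase came out 17.0 kcal/mol too low. The step as a whole comes to a reaction energy of -4.4 kcal/mol in electronic energy between the minima at the two ends of the path at ωB97M-V/def2-TZVP//B3LYP-D3(BJ)/def2-SVP in the gas phase.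

What do the ring bonds look like at the top of the climb? The transition state is s-trans: the oxygen of the non-reacting carbonyl group on C7 lies on the side of its bond to C7 away from the forming double bond C7-C2. Take the carbon-carbon ring bond now. The optimised structure goes from C7-C1 at 1.54 Å at the reactant end of the path to C7-C1 at 1.80 Å at the transition state. The forecast of 2.15 Å for C7-C1 came out 0.35 Å too long. Turn then to the carbon-oxygen ring bond. Along the computed path it goes from O4-C2 at 1.41 Å at the reactant end of the path to O4-C2 at 2.13 Å at the transition state. The forecast of 1.85 Å for O4-C2 came out 0.28 Å too short.

And how far has the whole bond change come at that point? Charges are IAO charges and bond orders are Wiberg bond orders in the IAO basis, at B3LYP-D3(BJ)/def2-SVP. The two ring bonds that break stand with C7-C1 with a bond order of 0.53 at the transition state and O4-C2 with a bond order of 0.21. The two bonds that end up double show C7-C2 with a bond order of 1.25 and C1-O4 with a bond order of 1.46. C7-C1 has made 42% of its change in bond order, and O4-C2 has made 78% of its change in bond order. The two breaking bonds have made 60% of their change in bond order on average. The blind forecast that the transition state would be central does not hold: this is a late transition state.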